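The question: what happens along the path of `C[C:6](C)=[CH:1][CH:3]=[O:4].c1coc([CH:7]=[CH2:2])c1>>C[C:6]1(C)[CH:1]=[CH:3][O:4][CH2:2][C@H:7]1c1ccco1`, and how high is its barrier?

C6 carries two methyl groups and is double-bonded to C1. C1 is joined to C3, the aldehyde carbon, which is double-bonded to O4. In the other partner, C7 carries the furan ring and is double-bonded to C2, a bare methylene end. C6-C7 forms between the carbon with the two methyl groups and the carbon with the furan ring. O4-C2 forms between the aldehyde oxygen and the methylene end. C6-C1 drops to a single bond, C3-O4 drops to a single bond, C7-C2 drops to a single bond, and C1-C3 rises to a double bond. The drawn product, `C[C:6]1(C)[CH:1]=[CH:3][O:4][CH2:2][C@H:7]1c1ccco1`, holds a new six-membered ring with one oxygen in it, and C6 ends up bonded to four carbons.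

As drawn, from left to right, this step is a hetero-Diels-Alder reaction of a heterodiene with an alkene.

The forecaster reasoned that the furan ring on C7 would stabilize developing charge or radical character at that carbon. It thought that the contact between the polarizable carbon termini would drive the bonding, so it expected C6-C7 to change before O4-C2. The forecaster pictured one concerted stage with no intermediate. The forecaster argued that a quaternary centre forming at C6 would push the barrier upward. It judged that a regiochemistry running against the natural polarization of the partners would add to the barrier. The forecaster expected a central transition state.

Now the path itself. At the transition state the reacting atoms form a ring of six atoms, in the endo arrangement. The setting, unless another is named: electronic energy, B3LYP-D3(BJ)/def2-SVP, the gas phase, with a barrier measured from the complex of the two partners. Charges are IAO charges and bond orders are Wiberg bond orders in the IAO basis.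

The contacts to look at are C6-C7 and O4-C2. Once 50% of the stretch of the path in which the bonds change lies behind, the electronic energy at B3LYP-D3(BJ)/def2-SVP in the gas phase has come to 29.0 kcal/mol above the complex of the two partners; C6-C7 measures 2.20 Å (bond order 0.36), O4-C2 measures 1.95 Å (0.42).

Where does the transition state lie? The transition state comes at 52% of the stretch of the path in which the bonds change. The blind forecast that the transition state would be central holds: early or late is judged here by the bond orders: on average the two forming bonds have come 43% of their way at the transition state (early under 40%, late over 60%), which makes it central; the place on the way, in per cent of the stretch, is a second measure.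

Do C6-C7 and O4-C2 change together or one after the other? C6-C7 is half changed at 58% of the stretch of the path in which the bonds change, and O4-C2 is half changed at 54% of that stretch. The blind forecast that C6-C7 would change before O4-C2 along the path stays open: the calculation does not settle it.

As for the number of stages, the forecast that the path would run in one stage holds: the path has a single stage.

How high is the barrier? The calculation finds a barrier that comes to 32.6 kcal/mol in electronic energy above the complex of the two partners at ωB97M-V/def2-TZVP//B3LYP-D3(BJ)/def2-SVP in the gas phase. The path itself has a barrier that comes to 29.0 kcal/mol in electronic energy above the complex of the two partners at B3LYP-D3(BJ)/def2-SVP in the gas phase. The blind forecast of 22.0 kcal/mol for the barrier in electronic energy above the complex of the two partners at B3LYP-D3(BJ)/def2-SVP in the gas phase proved 7.0 kcal/mol too low.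

Beyond the transition state, the contacts to read again are C6-C7 and O4-C2. Once 96% of the stretch of the path in which the bonds change lies behind, the electronic energy at B3LYP-D3(BJ)/def2-SVP in the gas phase has come to 0.3 kcal/mol above the complex of the two partners; C6-C7 measures 1.74 Å (bond order 0.86), O4-C2 measures 1.50 Å (0.90). From the point at 96% of that stretch the energy has 14.0 kcal/mol yet to fall to the minimum at the product end of the path. The step as a whole has a -13.7 kcal/mol reaction energy in electronic energy between the minima at the two ends of the path at B3LYP-D3(BJ)/def2-SVP in the gas phase.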